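What could the forecaster see? The structures, the bonds that change, the level, the medium. What not? Any number of the calculation. I start from the same drawing: `COC[S:8]C.Fc1ccc([C:4](=[O:5])[O:1][OH:7])cc1>>COC[S@@:8](C)=[O:7].Fc1ccc([C:4]([OH:5])=[O:1])cc1`.

As drawn, from left to right, this step is an oxidation of a sulfide or thiophene at sulfur by a peracid.

Partner A is `COC[S:8]C`, which bears S8, and partner B is `[O:5]=[C:4]([O:1][OH:7])c1ccc(F)cc1`, which bears O1, H7, C4, O5 and O7.

I read the drawing. S8 carries a methyl group and a methoxymethyl group. O7 is bonded to O1 and to H7. O1 and O5 both sit on C4. The ring carries a fluorine para to C4. Now the changes. S8-O7 forms. H7-O5 forms. O7-H7 breaks. O7-O1 breaks. That makes two bonds formed and two broken. O1-C4 rises to a double bond, and C4-O5 drops to a single bond.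

The forecaster reasoned that the sulfur lone pair would attack O7. It expected sulfur to push into the antibonding orbital of O7-O1. It judged the peroxide bond weak. It expected the proton relay to keep charge from building up. The forecaster concluded that the transition state should be early. The ether oxygen should lower the nucleophilicity of sulfur slightly. The para fluorine should help the cleavage of O7-O1 a little. The forecaster inferred its barrier from these two effects. It expected S8-O7 to stay long at the transition state. It pictured a loose approach of O7 to sulfur. It pictured O7-H7 as modestly stretched with H7 still mostly on O7.

I turn to the calculation, and I take the energies now. Barriers are counted from the complex of the two partners; unless something else is named they are given in free energy (harmonic, 1 atm), in the gas phase, at ωB97M-V/def2-TZVP//B3LYP-D3(BJ)/def2-SVP.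

I begin with the frontier orbitals: the gap from the HOMO of partner A to the LUMO of partner B at B3LYP-D3(BJ)/def2-SVP, 4.2 eV, is smaller than the gap from the HOMO of partner B to the LUMO of partner A at B3LYP-D3(BJ)/def2-SVP, 8.7 eV.

Next, the price of reaching the saddle point. The electronic distortion energy of partner B at B3LYP-D3(BJ)/def2-SVP in the gas phase, 25.1 kcal/mol, is larger than that of partner A, 1.9 kcal/mol. Against this cost stands an electronic interaction energy of -22.6 kcal/mol between the two distorted partners at the transition state at B3LYP-D3(BJ)/def2-SVP in the gas phase. Across the whole step I find a reaction energy of -49.4 kcal/mol in free energy (harmonic, 1 atm) between the minima at the two ends of the path at ωB97M-V/def2-TZVP//B3LYP-D3(BJ)/def2-SVP in the gas phase.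

Now the height. I begin with a 4.3 kcal/mol barrier in electronic energy above the separated molecules at B3LYP-D3(BJ)/def2-SVP in the gas phase. The height I want is a 20.4 kcal/mol barrier in free energy (harmonic, 1 atm) above the complex of the two partners at ωB97M-V/def2-TZVP//B3LYP-D3(BJ)/def2-SVP in the gas phase. The blind forecast of 14.0 kcal/mol for the barrier in free energy (harmonic, 1 atm) above the complex of the two partners at ωB97M-V/def2-TZVP//B3LYP-D3(BJ)/def2-SVP in the gas phase was 6.4 kcal/mol too low.

On to the geometry, and the new sulfur link. The scale comes from S8-O7 measuring 1.54 Å at the product end of the path. The optimised structure has S8-O7 measuring 2.17 Å at the transition state. The forecast of 2.10 Å for S8-O7 was 0.07 Å too short, which counts as a hit.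

Now the proton. The path opens with O7-H7 measuring 1.00 Å at the reactant end of the path. Then comes O7-H7 measuring 1.00 Å at the transition state. The forecast of 1.05 Å for O7-H7 was 0.05 Å too long, which counts as a hit.

The peroxide link remains. It starts as O7-O1 measuring 1.42 Å at the reactant end of the path. Then I find O7-O1 measuring 1.81 Å at the transition state.

Last question: how far has each bond come? By bond order is meant the Wiberg bond order in the IAO basis, at B3LYP-D3(BJ)/def2-SVP. S8-O7 has covered 36% of the way to its product bond order at the transition state, and O7-O1 has covered 47% of the way to its product bond order. H7-O5 has covered 18% of the way to its product bond order, and O7-H7 has covered 1% of the way to its product bond order. On average the four forming and breaking bonds stand at 26% of their change in bond order. The same structure has a synchronicity of 0.59 at the transition state. Along the path the bonds change in one stage. The blind forecast that the transition state would be early holds: the saddle point is early.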